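`c1coc(/[CH:4]=[CH:8]/[CH:9]=[CH:3]/CCC[CH:1]=[CH2:5])n1`

Notes to self, one step. C4 carries an oxazole ring, bonded through the ring carbon between oxygen and nitrogen. C3 carries a chain of three methylene groups, and the far end of that chain is C1. C1 is doubly bonded to C5, a methylene end. C8 and C9 sit between C4 and C3 and carry hydrogens only.

Drawn out: `c1coc(/[CH:4]=[CH:8]/[CH:9]=[CH:3]/CCC[CH:1]=[CH2:5])n1>>c1coc([C@@H:4]2[CH2:5][C@@H:1]3CCC[C@@H:3]3[CH:9]=[CH:8]2)n1`.

As drawn, from left to right, this step is an intramolecular Diels-Alder reaction.

Two bonds form: C3-C1 and C4-C5. C9-C8 rises to a double bond. C3-C9 drops to a single bond, C8-C4 drops to a single bond, and C1-C5 drops to a single bond. The product holds a six-membered ring fused to a five-membered ring, and the oxazole ring stays intact on the six-membered ring.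

The forecaster reasoned that the short tether would hold C3 and C1 close from the start. It reasoned that the oxazole on C4 would stabilise that terminus and hold back bond formation there. The forecaster expected C3-C1 to change ahead of C4-C5 for those reasons. It expected a single saddle with no intermediate, so one stage. The forecaster thought that a plain vinyl group and a weakly conjugating oxazole would give the climb no help, with the tether expected to take some of the cost away. The forecaster judged that the ring building along the tether should put the transition state central on the path.

Now the path itself. For the energies, what follows is electronic energy at B3LYP-D3(BJ)/def2-SVP in the gas phase, with each barrier counted from the minimum at the reactant end of the path, wherever nothing else is named. A note for reading the bonds: the bond orders are of Wiberg's kind, in the IAO basis and the charges are IAO charges.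

Where does the transition state lie? The transition state is reached at 47% of the stretch of the path in which the bonds change. Look at C3-C1 and C4-C5 there: the point at 47% of the stretch of the path in which the bonds change has an electronic energy at B3LYP-D3(BJ)/def2-SVP in the gas phase of 19.3 kcal/mol above the minimum at the reactant end of the path, with 2.22 Å for C3-C1 (bond order 0.37), 2.22 Å for C4-C5 (0.37). Comparing the two forming bonds at that point, at the transition state, C4-C5 and C3-C1 are about equally far along.

Do these two bonds change one after the other, or in concert? The blind forecast that C3-C1 would change before C4-C5 along the path does not hold: along the path C3-C1 and C4-C5 change together.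

How many stages does the path have? The forecast that the path would run in one stage holds: along the path the bonds change in one stage.

And the position of the saddle, judged by bond order? The blind forecast that the transition state would be central does not hold: the two forming bonds have made 38% of their change in bond order at the transition state, on average: by that measure (under 40% early, over 60% late) it is early; where it lies on the way, in per cent of the stretch, is another measure.

How high is the barrier? The calculation gives a 23.4 kcal/mol barrier in electronic energy above the minimum at the reactant end of the path at ωB97M-V/def2-TZVP//B3LYP-D3(BJ)/def2-SVP in the gas phase. The path's own figure is a 19.3 kcal/mol barrier in electronic energy above the minimum at the reactant end of the path at B3LYP-D3(BJ)/def2-SVP in the gas phase. The blind forecast of 25.0 kcal/mol for the barrier in electronic energy above the minimum at the reactant end of the path at B3LYP-D3(BJ)/def2-SVP in the gas phase was 5.7 kcal/mol too high.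

Then watch C3-C1 and C4-C5 again: the point at 99% of the stretch of the path in which the bonds change has an electronic energy at B3LYP-D3(BJ)/def2-SVP in the gas phase of 19.2 kcal/mol below the minimum at the reactant end of the path, with 1.66 Å for C3-C1 (bond order 0.93), 1.67 Å for C4-C5 (0.92).

At 99% of that stretch the path is not yet at its end: the energy there lies 12.1 kcal/mol above the minimum at the product end of the path. The step as a whole shows a reaction energy of -31.3 kcal/mol in electronic energy between the minima at the two ends of the path at B3LYP-D3(BJ)/def2-SVP in the gas phase.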